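Start with the bonds that have to be made and broken in this step, with labels on the reacting atoms: `NC(=O)/[CH:7]=[CH:8]/[CH:4]=[CH:6]/COC[CH:2]=[CH2:3]>>NC(=O)[C@H:7]1[CH2:3][C@@H:2]2COC[C@H:6]2[CH:4]=[CH:8]1`. C6-C2 and C7-C3 are the two new bonds. No bond has to break outright, but three double bonds go: C2-C3 drops to a single bond, C6-C4 drops to a single bond, and C8-C7 drops to a single bond. In exchange, C4-C8 rises to a double bond. As drawn, from left to right, this step is an intramolecular Diels-Alder reaction.

Now take the drawn reactant apart with me. Read along the chain from the amide end, and you find C7 and C8 sharing a double bond, C8 and C4 a single bond, C4 and C6 a double bond. C7 carries the amide group. C6 carries the tether: a methylene group, an oxygen, a second methylene group, and then C2. C2 and C3 share the remaining double bond, at the other end of the tether, and C3 is a bare methylene end. Now count the rings in the drawn product: you get a six-membered carbocycle fused to a five-membered ring that holds the oxygen. The carbocycle runs through C7, C3, C2, C6, C4 and C8, and C2 and C6 are the atoms it shares with the oxygen ring.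

You need two conventions for the path. Here the level is B3LYP-D3(BJ)/def2-SVP in the gas phase, energies are told in electronic energy and a barrier is measured from the minimum at the reactant end of the path, save where something else is named. Likewise, the bond orders are of Wiberg's kind, in the IAO basis.

Now follow the path in the calculation, and keep your eye on the pairs C6, C2 and C7, C3. At 4% of the stretch of the path in which the bonds change, the electronic energy at B3LYP-D3(BJ)/def2-SVP in the gas phase is 8.9 kcal/mol above the minimum at the reactant end of the path, with C6-C2 at 2.62 Å (bond order 0.06), C7-C3 at 2.80 Å (0.05).

Where does the transition state lie? The transition state comes at 47% of the stretch of the path in which the bonds change. How high is that point? The calculation gives a barrier that comes to 16.8 kcal/mol above the minimum at the reactant end of the path, in electronic energy at B3LYP-D3(BJ)/def2-SVP in the gas phase. Right beside it stands a barrier that comes to 21.2 kcal/mol above the minimum at the reactant end of the path, in electronic energy at ωB97M-V/def2-TZVP//B3LYP-D3(BJ)/def2-SVP in the gas phase. The path has a single stage.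

How far have C6-C2 and C7-C3 come at the transition state? At the transition state the two forming bonds stand, on average, at 36% of their change in bond order; under 40% counts as early and over 60% as late, so it is early; the per cent of the stretch measures something else, the place on the way. The saddle point is trans: the two rings meet at a reacting carbon-carbon bond, and the two atoms on its carbons that lie in neither ring are on opposite sides of that bond. It is also s-cis: the non-reacting carbonyl group on C7 has its oxygen on the same side of its bond to C7 as the double bond C8-C7.

Now look again at C6-C2 and C7-C3. At 75% of the stretch of the path in which the bonds change, the electronic energy at B3LYP-D3(BJ)/def2-SVP in the gas phase is 1.4 kcal/mol above the minimum at the reactant end of the path, with C6-C2 at 1.81 Å (bond order 0.79), C7-C3 at 2.02 Å (0.74). The path goes on beyond the point at 75% of that stretch: the energy there is still 35.7 kcal/mol above the minimum at the product end of the path. The step as a whole carries a -34.3 kcal/mol reaction energy between the minima at the two ends of the path, in electronic energy at B3LYP-D3(BJ)/def2-SVP in the gas phase.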